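`N#Cc1cccc([N:7]=[N+:6]=[N-:5])c1.C/[CH:8]=[CH:4]\[N+](=O)[O-]`

What does exchanging the methyl group on N7 for a 3-cyanophenyl group do to the barrier and the transition state of the reaction `N#Cc1cccc([N:7]=[N+:6]=[N-:5])c1.C/[CH:8]=[CH:4]\[N+](=O)[O-]>>C[C@@H:8]1[N:5]=[N:6][N:7](c2cccc(C#N)c2)[C@@H:4]1[N+](=O)[O-]`?

The bonds change in a ring of five atoms: N7, N6 and N5 of the azide, then C8 and C4 of the alkene. Two bonds form in it, N7-C4 and N5-C8, and C4-C8 drops to a single bond. C4 carries the nitro group and C8 a methyl group. The alkene is the same in both reactions, and the azides are `C[N:7]=[N+:6]=[N-:5]` for the methyl member and `N#Cc1cccc([N:7]=[N+:6]=[N-:5])c1` for the 3-cyanophenyl member. The varied group sits directly on N7, a reacting atom that gains a bond to C4.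

How high is the barrier in each member? How long is each forming bond at the transition state, which of the two has come further, and where does the step end?

For the energies, unless something else is named, an energy here is an electronic energy at ωB97M-V/def2-TZVP on geometries from B3LYP-D3(BJ)/def2-SVP in the gas phase and a barrier is counted from the separated molecules. Turning to the barrier itself, going from the methyl member to the 3-cyanophenyl member raises the barrier in electronic energy above the separated molecules at ωB97M-V/def2-TZVP//B3LYP-D3(BJ)/def2-SVP in the gas phase by 1.2 kcal/mol, from 17.4 kcal/mol to 18.6 kcal/mol.

Now the transition states. For any talk of how far a bond has come, bond orders are Wiberg bond orders in the IAO basis, at B3LYP-D3(BJ)/def2-SVP. The transition state is early in both members. The bond to ask about next is the one that starts at the varied atom, N7-C4. The 3-cyanophenyl member shows an N7-C4 distance of 2.16 Å at the transition state of the 3-cyanophenyl member, and the methyl member has an N7-C4 distance of 2.13 Å at the transition state of the methyl member. Then comes the bond at the far end of the azide, N5-C8, where N5-C8 at the transition state of the methyl member, 2.04 Å, is longer than that bond at the transition state of the 3-cyanophenyl member, 1.98 Å.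

Inside each member, the two forming bonds can be set against one another. For the methyl member, N5-C8 at the transition state of the methyl member, 2.04 Å, is shorter than N7-C4, 2.13 Å. On the other side of the pair, at the transition state of the 3-cyanophenyl member, N7-C4 is less advanced than N5-C8.

How evenly do the two bonds change across the pair? The two members are about the same in the share of its change in bond order that N7-C4 has made and the share of its change in bond order that N5-C8 has made, all at the transition state.

Where does the step end? In both products the five atoms form a closed ring, with N7 single-bonded to N6 and a double bond between N6 and N5. For the step as a whole, the reaction energy in electronic energy between the separate, relaxed molecules of the two sides at ωB97M-V/def2-TZVP//B3LYP-D3(BJ)/def2-SVP in the gas phase for the methyl member, -35.6 kcal/mol, is lower than that for the 3-cyanophenyl member, -33.7 kcal/mol.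

Finally, the barriers can be read at the method used for the geometries: the barrier in electronic energy above the separated molecules at B3LYP-D3(BJ)/def2-SVP in the gas phase for the methyl member, 11.6 kcal/mol, and that for the 3-cyanophenyl member, 12.3 kcal/mol, are about the same.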